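Every bond stays in place through this step, and the start and the end share the same drawing: `c1c(c[c:1]([c:8]([cH:7]1)-[c:2]1[c:6](c(nc([cH:4]1)-c1cc2c(o1)cccc2)OC)[C:10]#N)[Cl:3])Cl`. The neural network potential OrbMol v2 yielded geometries and energies. The part that moves is the bond C8-C2, which joins a pyridine ring to a phenyl ring. The step is the passage of two linked aromatic rings through a common plane. On the phenyl side, C8 has C1 and C7 as ring neighbours; on the pyridine side, C2 has C4 and C6. Next to the axis, C1 bears a chlorine, C7 bears a hydrogen, C6 bears a cyano group and C4 bears a hydrogen. Farther out, a second chlorine sits across the phenyl ring from C8, a methoxy group sits on the pyridine carbon beside C6, and a benzofuran sits on the pyridine carbon beside C4. Those outer groups stay away from the axis, and the ring nitrogen lies between them. Now follow the atoms that meet as the rings turn past each other. In the flat form C1 lines up with C4, and C7 with C6.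

The drawing leaves the shape open. How far from a shared plane do the rings sit before the turn, and where do they end up after it? When the rings pass, which atoms come nearest on each edge? Does the axis stretch, and does the angle at C8-C2 open? What does the whole passage cost, and does the end sit level with the start?

Start with the twist. At the saddle point the twist of one ring against the other comes to 0°; it is about 60° before the turn and about 60° after the turn. At the saddle point the torsion C1-C8-C2-C6 comes to 180°. Next come the contacts on each edge. On the edge where C1 faces C4, the closest contact at the saddle point is Cl3···H4 at 2.21 Å. On the edge where C7 faces C6, the closest contact at the transition state is H7···C10 at 2.04 Å. The potential approximates ωB97M-V/def2-TZVPD. Then the bond and the angle beside it. C8-C2 comes to 1.51 Å at the saddle point, against 1.48 Å before the turn and 1.48 Å after the turn. The angle C1-C8-C2 reads 127° in the transition state, against 122° before the turn and 122° after the turn.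

Now the cost. Numbers mean gas-phase electronic energy, counted from the starting minimum, unless noted. This step carries a barrier of 13.0 kcal/mol in electronic energy and a barrier of 14.0 kcal/mol in free energy at 298 K, Grimme's treatment of low modes. One initial conformer stands behind the barrier. The end lies at 0.0 kcal/mol in electronic energy against the start, which counts as level, and in free energy at 298 K the end lies at 0.0 kcal/mol against the start. Only this passage was computed, not the one that brings C1 past C6.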